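`N#Cc1ccc([C:7](=[O:5])[N-:6][N+:9]#[C:2]c2ccccc2)cc1`

Which atoms bond, and which bonds change, as the reactant below closes its ring? The carbonyl carbon C7 carries a benzene ring with a cyano group para to the point of attachment, and C2, at the far end of the chain, carries an unsubstituted phenyl ring, in the reaction `N#Cc1ccc([C:7](=[O:5])[N-:6][N+:9]#[C:2]c2ccccc2)cc1>>N#Cc1ccc(-[c:7]2[o:5][c:2](-c3ccccc3)[n:9][n:6]2)cc1`. The step drawn here, read from left to right, is a ring closure of an N-acyl nitrile imine to a 1,3,4-oxadiazole. In the reactant, O5, C7, N6, N9 and C2 are joined in an open chain, in that sequence. O5 is the carbonyl oxygen, double-bonded to C7. N6 stands next to C7 and bears the formal negative charge, while N9 bears the formal positive charge and is triple-bonded to C2. The reactant carries both charges on adjacent nitrogens, and its net charge is zero. O5 and C2 are the two ends of the chain, so a ring closes when they bond. C2-O5 is the one bond that forms, and the drawing has no bond that breaks. C7-O5 drops to a single bond. N6-C7 rises to a double bond. C2-N9 drops from a triple to a double bond. These orders are read from a Kekulé form of the product. The product has no formal charge on any atom and holds a five-membered ring of two carbons, two nitrogens and one oxygen, with O5 linking C7 and C2. No structure was relaxed in a solvent model: each such model acts on the gas-phase geometries as they are; one level serves throughout, B3LYP-D3(BJ)/def2-SVP, and the energies are electronic; each barrier stands above the reactant at its lowest located minimum. The barrier of this step is 6.8 kcal/mol in the gas phase, 7.7 kcal/mol in a conductor-like polarizable continuum model of toluene; that makes a shift of +0.9 kcal/mol. Across the 134 steps counted in this class, the barrier shifts by a median of +0.8 kcal/mol, in eight of ten steps by +0.3 kcal/mol to +1.0 kcal/mol; this step is one of the counted; it lies within that span. With a further step of the class in view, the barrier in the gas phase plus 0.8 kcal/mol serves as the estimate of the one in the conductor-like model of toluene; that estimate has a margin of 0.5 kcal/mol, the farthest that the span runs from its median; the margin is as wide as the shift scatters in the class and says nothing of a model's accuracy; with 0.5 kcal/mol of margin on 0.8 kcal/mol, eight cases of ten share the sign of the shift, while its size runs from +0.3 kcal/mol to +1.0 kcal/mol. With this step's own numbers the rule reads 6.8 kcal/mol plus 0.8 kcal/mol, or 7.6 kcal/mol, while the conductor-like model of toluene gives 7.7 kcal/mol, and that leaves 0.1 kcal/mol, inside the margin; had nothing been added, 0.9 kcal/mol would lie between the two.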